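`Clc1ccccc1/[CH:1]=[CH:3]/[CH2:2][N:8]=[N+:9]=[N-:5]`

N5-C1 has to be made and N8-C2 has to be broken, in the reaction `Clc1ccccc1/[CH:1]=[CH:3]/[CH2:2][N:8]=[N+:9]=[N-:5]>>Clc1ccccc1[C@H:1]([N:5]=[N+:9]=[N-:8])[CH:3]=[CH2:2]`. The step drawn here, read from left to right, is a [3,3]-sigmatropic shift of an allylic azide (Winstein rearrangement). The starting molecule is a three-carbon chain with an azide at one end and an aromatic ring at the other. C2 is the methylene carbon and holds the azide through N8. N9 is the central nitrogen of that azide, with the formal positive charge, and N5 is its far end, with the formal negative charge. C3 is the middle carbon of the chain, joined to C1 by a double bond drawn trans. C1 also bears one hydrogen and the benzene ring, which carries chlorine on the ring carbon next to the point of attachment. In the step, N5-C1 forms, N8-C2 breaks, C2-C3 rises to a double bond and C3-C1 drops to a single bond. The product has a terminal vinyl group made of C3 and C2, and C1 is now a stereocentre bearing hydrogen, the chlorinated ring, C3 and the azide through N5, with N8 as the new far end carrying the negative charge. Barriers from the reactant at its lowest located minimum, in electronic energy, in the gas phase, on geometries optimised at B3LYP-D3(BJ)/def2-SVP. This step's barrier reads 25.3 kcal/mol at B3LYP-D3(BJ)/def2-SVP and 23.0 kcal/mol at B3LYP-D3(BJ)/def2-TZVP, a move by -2.3 kcal/mol. The 71 steps of its class computed alike show -2.2 kcal/mol in the median for that change, eight of ten between -2.6 kcal/mol and -1.6 kcal/mol: this step lies inside that span. The rule to carry over to a next step of this class computed alike: barrier at B3LYP-D3(BJ)/def2-SVP plus the class's median gives the barrier at B3LYP-D3(BJ)/def2-TZVP, within 0.6 kcal/mol for eight of ten or more of the steps counted. Taken as it is, this step's barrier at B3LYP-D3(BJ)/def2-SVP misses the one at B3LYP-D3(BJ)/def2-TZVP by 2.3 kcal/mol; adding the median gives 23.1 kcal/mol and leaves 0.1 kcal/mol: within the allowance. This step is itself among the 71 steps counted.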